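The drawn reaction is `[n:7]1[c:3](C)[n:4][n:8][c:9]([n:2]1)-c1ccc(cc1)C(Nc1nc(c2nc(cnc2n1)COCC)N)=O.[CH:6](=[CH2:5])OC>>C(c1cnc2nc(nc(N)c2n1)NC(c1ccc([C@:9]23[N:2]=[N:7][C@@:3]([N:4]=[N:8]2)(C)[C@@H:6]([CH2:5]3)OC)cc1)=O)OCC`. The substrate carries a six-membered ring with four nitrogens and two carbons. Of its labelled atoms, C9 bears a benzene ring, and C3 bears a methyl group. That benzene ring holds an amide carbonyl para to C9. Beyond the amide lies a fused pair of rings with an amino group and an ethoxymethyl group, and none of those atoms has a label. In the methyl vinyl ether, C6 bears the methoxy group and C5 is the methylene end. On the right of the arrow, C9-C5 and C3-C6 form, C5-C6 turns into a single bond, and N2-N7 and N4-N8 each rise to a double bond.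

Read left to right, the step is a cycloaddition of an alkene to a tetrazine, as far as the bicycle that still holds nitrogen.

The forecaster had the structures, the changing bonds, the method and the questions, but no number. The forecaster pictured the tetrazine as the electron-poor partner and the enol ether as the electron-rich one. The forecaster reasoned that both new bonds should form in one transition state, with one end ahead of the other. It reasoned that the methoxy group would push electron density onto C5, which would make C5 the nucleophilic end. It thought that the para amide carbonyl would make C9 a reasonable electrophilic site. The forecaster expected C3-C6 to be the longer of the two new bonds at the saddle point, since the methyl group on C3 should donate electrons. It pictured positive charge building on C6 at that lagging end. It assumed that the polar character of the transition state would support a gap between the two lengths.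

On the barrier, the forecaster argued that the main cost should be distorting the tetrazine ring and pyramidalizing its carbons. It reasoned that a strong orbital interaction should offset that cost, since the tetrazine should have a low empty orbital and the enol ether a raised filled one. It thought that the methyl group should make the ring slightly less electrophilic, and it expected some conjugation of the aryl group to be lost. It also reasoned that dispersion attraction between the partners should reduce the value further.

Geometries and energies stem from the neural network potential OrbMol v2. The potential mimics ωB97M-V/def2-TZVPD. A small network taught on related steps at the potential's target DFT level corrected geometries and energies alike.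

The scale is gas-phase electronic energy, from the separated molecules.

The drawn step comes with a reaction energy of -16.5 kcal/mol between the separate, relaxed molecules of the two sides. The climb comes out as a barrier of 15.8 kcal/mol. The blind forecast of 9.0 kcal/mol for the barrier ended up 6.8 kcal/mol too low. One starting conformer underlies the barrier.

Now the bonds themselves. Bond orders (Wiberg) and charges were computed with GFN2-xTB. At C9 the saddle point shows a C9-N2 bond order of 1.17 in the transition state and a C9-N8 bond order of 1.19. At C3 it shows an N7-C3 bond order of 1.24 and a C3-N4 bond order of 1.24. Between the nitrogens the calculation shows an N2-N7 bond order of 1.56 and an N4-N8 bond order of 1.54. The vinyl part of the ether has a C5-C6 bond order of 1.43. The two new bonds stand at a C9-C5 bond order of 0.41 and a C3-C6 bond order of 0.26.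

For their lengths, the finished bonds come to C9-C5 at 1.55 Å in the path's last minimum and C3-C6 at 1.56 Å at the path's product end. The optimised saddle point shows a C9-C5 distance of 2.00 Å. The guess of 2.10 Å for C9-C5 was 0.10 Å too long. The other new bond appears in the computed structure as C3-C6 at 2.19 Å at the saddle point. The forecast of 2.40 Å for C3-C6 lay 0.21 Å too long.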